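`[cH:10]1cc(cc[c:9]1-[c:2]1c(c([n:3][n:4]1-[c:8]1[c:7]2c(ccc[cH:1]2)cc[cH:6]1)C(C)C)CC[C@@H]1OC(C[C@@H](O)C1)=O)F`

The centre of this molecule is a pyrazole, a five-membered ring with two adjacent nitrogens, N3 and N4. A naphthyl group sits on N4 through C8 and a fluorophenyl ring sits on C2 through C9, while the remaining ring carbons carry an isopropyl group and a chain ending in a six-membered lactone with a hydroxyl group. Here is the drawing: `[cH:10]1cc(cc[c:9]1-[c:2]1c(c([n:3][n:4]1-[c:8]1[c:7]2c(ccc[cH:1]2)cc[cH:6]1)C(C)C)CC[C@@H]1OC(C[C@@H](O)C1)=O)F`. A neural network potential named OrbMol v2 yielded both geometries and energies. The part that moves is the naphthyl group, turning on N4-C8. What happens here is a biaryl-type turn through the plane. Around N4-C8, C7 belongs to a fused ring, C6 bears a hydrogen, C2 bears an aryl ring and N3 is bare. Going through the plane brings C2 past C6 and N3 past C7.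

The forecaster, working from the drawing alone, took the peri hydrogen H1 pointing at N3 as the gentle contact, for that nitrogen carries only a lone pair and might even attract it weakly. The main clash, it judged, lay on the other edge, where H6 on C6 aimed at C2 and the first carbon of the fluorophenyl ring. It saw several reliefs: that ring could stand on edge and offer H6 its face, the outer angles of a five-membered ring spread the neighbours apart, and the naphthyl group could slide and bend in plane. The isopropyl group and the lactone chain seemed remote enough only to adjust. It placed the start strongly twisted yet short of a right angle, as some conjugation survived and the naphthyl face stacked lightly against the fluorophenyl ring. For the barrier it weighed a real hydrogen-to-aryl clash and a mild hydrogen-to-nitrogen contact against the conjugation gained on flattening, and it settled on a moderate value.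

Now for the calculation. The twist of one ring against the other reads 2° at the top, against about 65° at the outset and about 70° at the finish. On the twist at the start the forecaster said 70°, which is about 5° too wide. A turn about C2-C9 comes with the motion. The passage with C2 facing C7 was not computed. On the edge where C2 faces C6, the closest contact at the top is C9···H6 at 2.18 Å, and where N3 passes C7, N3···H1 closes to 2.06 Å at the top. At the outset N4-C8 is 1.42 Å, at the top 1.44 Å, at the finish 1.42 Å. Gas-phase electronic energy is meant, counted from the first minimum, unless said otherwise. The turn takes a climb of 12.0 kcal/mol in electronic energy to the saddle point. The path was traced from one starting conformer. For the barrier in electronic energy the forecast stood at 9.0 kcal/mol, 3.0 kcal/mol too low. Thermal terms give 12.8 kcal/mol as the free energy of activation at 298 K (low modes treated after Grimme). The profile carries 9.5 kcal/mol in electronic energy for the reverse step. The second minimum sits 2.5 kcal/mol above the first in electronic energy. In free energy at 298 K, the end minus the start is 2.3 kcal/mol. The potential approximates ωB97M-V/def2-TZVPD.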